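Start with the drawing, `C/[N:6]=[CH:9]\O.C=[CH:8][N:4](C)C>>C=[CH:8][N:6](C)[C@H:9](O)[N:4](C)C`: in one molecule N6 carries a methyl group and C9 carries a hydrogen and a hydroxyl group, and in the other N4 carries two methyl groups and C8 carries a methylene end. What is called its class here: steps of two public data sets, computed anew, whose bonds form, break and change in order between the same elements and in the same pattern as this one's.

What are these two molecules? The one holding N6 and C9 is built around a double bond between those two atoms, with the hydroxyl group on the carbon end. The other is an enamine: N4 is a tertiary amine nitrogen, and its third bond runs to C8, the inner carbon of a vinyl group. The double bond between C8 and its methylene end stands outside the bonds that change, and so do the three methyl groups and the hydroxyl group.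

Which bonds change, then? N4-C8 breaks, so the vinyl group leaves N4. C8-N6 forms, so that same vinyl group now sits on N6. N4-C9 forms, so the dimethylamino group arrives on C9. C9-N6 drops to a single bond, and the two atoms stay joined. Where do these changes meet? At the saddle point the reacting atoms form a ring of four atoms: N4, C9, N6 and C8. And what is new in the product, `C=[CH:8][N:6](C)[C@H:9](O)[N:4](C)C`? C9 is now a saturated carbon with four different groups on it, and N6 is now a neutral amine nitrogen bearing the vinyl group.

Gas phase, electronic energies, barriers from the separated molecules; the geometries come from B3LYP-D3(BJ)/def2-SVP. This step's barrier is 61.4 kcal/mol at B3LYP/def2-SVP and 53.8 kcal/mol at B3LYP-D3(BJ)/def2-SVP: it moves by -7.6 kcal/mol. Of its class 106 steps are computed alike: for them that move has a median of -6.7 kcal/mol, and eight of ten lie between -8.1 kcal/mol and -5.1 kcal/mol: this step lies inside that span. Add the class's median to a barrier at B3LYP/def2-SVP: in eight of ten or more of these steps the sum lay within 1.6 kcal/mol of the barrier at B3LYP-D3(BJ)/def2-SVP; on a next step of the class allow for as much. On this step itself 61.4 kcal/mol with the median added gives 54.7 kcal/mol, 0.9 kcal/mol from the 53.8 kcal/mol at B3LYP-D3(BJ)/def2-SVP: within that allowance; without the median added the miss is 7.6 kcal/mol; this step is one of the 106 steps counted.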